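Let us start with what the forecaster has in front of it, and what it lacks. It has the drawn structures, the bonds that change, and the question put to it. It has seen nothing of the calculation. On the whiteboard we write `Cl[C:3]#[N+:8][O-:7].C[C:9](C)=[CH:6]C=O>>C[C:9]1(C)[O:7][N:8]=[C:3](Cl)[C@@H:6]1C=O`. To fix names, partner A is `[O-:7][N+:8]#[C:3]Cl`, which bears C3, O7 and N8, and partner B is `C[C:9](C)=[CH:6]C=O`, which bears C6 and C9. In partner A the three atoms C3, N8 and O7 lie in a row, with a chlorine on C3, a formal positive charge on N8 and a formal negative charge on O7. In partner B the atom C6 bears a hydrogen and the aldehyde group, and C9 bears two methyl groups. C3-C6 forms and O7-C9 forms, so a ring closes, and the product `CC1(C)ON=C(Cl)[C@@H]1C=O` holds a ring of five atoms as drawn.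

Now the reasoning from the structures alone. The forecaster mistook C3 for the nucleophilic end of partner A, which in a nitrile oxide is the oxygen, and reasoned that C3 would pair with the exposed carbon C6. It thought that the aldehyde group would polarise the double bond, so that the oxygen would head for C9. The forecaster argued that the two methyl groups would get in the way at C9, so that it expected the oxygen-carbon contact to stay longer than the carbon-carbon one. On the energy, the forecaster judged that additions of this kind should cost little by themselves. It reasoned that the substituted double bond would add resistance, and that the aldehyde would give up some conjugation as the ring closes. It assumed that the complex of the two partners would lie somewhat below the separated molecules, which should add to the climb counted from it. With both contacts pictured as long and the ring unfinished, the forecaster concluded that the saddle point would come early.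

We turn to the optimised saddle point, where the reacting atoms form a ring of five atoms and the aldehyde carbonyl group is s-trans to the reacting double bond beside it. It carries a single imaginary frequency of 366i cm-1, and the path has a single stage. We take the carbon-carbon contact and find C3-C6 measuring 2.30 Å at the transition state. The forecast of 2.18 Å for C3-C6 is 0.12 Å shorter than the calculated value and counts as a hit. For scale, the finished ring has C3-C6 measuring 1.50 Å at the product end of the path. On the oxygen side the same structure shows O7-C9 measuring 2.35 Å at the transition state. About this distance, the forecast of 2.48 Å for O7-C9 is 0.13 Å longer than the calculated value and counts as a hit. In the finished ring we read O7-C9 measuring 1.47 Å at the product end of the path.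

How far have the bonds come? A word on terms: by bond order is meant the Wiberg bond order in the IAO basis, by charge the IAO charge, at B3LYP-D3(BJ)/def2-SVP. Between the partners, the bond order of C3-C6 at the transition state, 0.22, and that of O7-C9, 0.19, are about the same. Inside the partners we find C3-N8 with a bond order of 2.08 at the transition state, C6-C9 with a bond order of 1.53 and O7-N8 with a bond order of 1.39. As a share of the way to the product, on average the two forming bonds stand at 22% of their change in bond order. That brings us to the place of the saddle point on the path: the blind forecast that the transition state would be early holds: the transition state is early.

Before any energy goes on the board we fix the convention: unless something else is named, an energy here is an enthalpy at ωB97M-V/def2-TZVP on geometries from B3LYP-D3(BJ)/def2-SVP in the gas phase, and a barrier is counted from the complex of the two partners. The ring closure comes with a reaction energy in enthalpy between the minima at the two ends of the path at ωB97M-V/def2-TZVP//B3LYP-D3(BJ)/def2-SVP in the gas phase that comes to -51.0 kcal/mol. What does it cost to bend each partner into the shape it has at the saddle point? Here the electronic distortion energy of partner B at B3LYP-D3(BJ)/def2-SVP in the gas phase, 4.9 kcal/mol, is smaller than that of partner A, 14.2 kcal/mol. Against that stands an electronic interaction energy of -15.0 kcal/mol between the two distorted partners at the transition state at B3LYP-D3(BJ)/def2-SVP in the gas phase. The continuum models are quickly noted: going from the gas phase to the SMD (solvation model based on density) continuum model of toluene at B3LYP-D3(BJ)/def2-SVP, in electronic energy, moves the barrier, counted from the separated molecules, by 0.8 kcal/mol, which counts as about the same. With the other solvent, going from the gas phase to the SMD (solvation model based on density) continuum model of acetonitrile at B3LYP-D3(BJ)/def2-SVP, in electronic energy, moves the barrier, counted from the separated molecules, by 0.5 kcal/mol, which counts as about the same. Then the climb itself. Two other functionals give us a sense of the spread, with a barrier in enthalpy above the complex of the two partners at B3LYP-D3(BJ)/def2-SVP in the gas phase that comes to 9.9 kcal/mol on one side. On the other side stands a barrier in enthalpy above the complex of the two partners at M06-2X/def2-TZVP//B3LYP-D3(BJ)/def2-SVP in the gas phase that comes to 15.3 kcal/mol. The value we keep on the board is a barrier in enthalpy above the complex of the two partners at ωB97M-V/def2-TZVP//B3LYP-D3(BJ)/def2-SVP in the gas phase that comes to 12.4 kcal/mol. The blind forecast of 16.0 kcal/mol for the barrier in enthalpy above the complex of the two partners at ωB97M-V/def2-TZVP//B3LYP-D3(BJ)/def2-SVP in the gas phase lies 3.6 kcal/mol over the calculated value.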